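`Clc1ccccc1-[c:8]1[n:7][n:1][n:4](-c2ccccc2)[n:6]1`

Look at the bonds to be made and broken, C8-N7, N4-N1, C8-N6 and N1-N7, in this reaction: `Clc1ccccc1-[c:8]1[n:7][n:1][n:4](-c2ccccc2)[n:6]1>>Clc1ccccc1[C:8]#[N+:6][N-:4]c1ccccc1.[N:7]#[N:1]`. What stands on the left? A tetrazole, a five-membered ring of one carbon and four nitrogens. Read the ring round with me: C8, N7, N1, N4, N6, and back to C8. C8 carries the chlorophenyl group, with its chlorine on the ring carbon next to the point of attachment, and N4 carries the plain phenyl group.

Now the right-hand side. How many molecules do you count? Two. One is `[N:7]#[N:1]`, which holds N7 and N1. The other is `Clc1ccccc1[C:8]#[N+:6][N-:4]c1ccccc1`, a nitrile imine, which holds C8, N6 and N4.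

So which bonds have to go? C8-N7 breaks, and N4-N1 breaks. Those are the two links that tie the pair N7 and N1 to the rest of the ring. And what is made? No bond forms between atoms that were apart in the reactant. C8-N6 gains bond order and is drawn as a triple bond in the product. N1-N7 gains bond order as well and is drawn as the triple bond of the nitrogen molecule.

Go through the atoms one at a time and you can check this. N7 has C8 and N1 as neighbours in the ring, and N1 alone in the product. N1 has N7 and N4 in the ring, and N7 alone in the product. C8 keeps N6 and its aryl carbon. N4 keeps N6 and its phenyl group. N6 keeps both of its neighbours, C8 and N4. What about formal charges? The ring is drawn with none, and the open product is drawn with a plus on N6 and a minus on N4, so it stays neutral overall.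

How high is the pass from the ring to this pair of products? Each number in a solvent rests on single points at the gas-phase geometries, in electronic energy at B3LYP-D3(BJ)/def2-SVP, and is set against the gas phase; the barrier is counted from the minimum at the reactant end of the path; up to 0.5 kcal/mol counts as about the same. For this step the calculation finds a barrier of 36.3 kcal/mol in the gas phase. For acetonitrile, the conductor-like model raises the barrier by 1.6 kcal/mol; SMD raises it by 2.6 kcal/mol. For toluene, the conductor-like model raises the barrier by 1.0 kcal/mol; SMD raises it by 1.9 kcal/mol. Of the two solvents in the conductor-like model, acetonitrile gives the higher barrier, by 0.6 kcal/mol. Charges are IAO charges. The labelled atoms are C8, N7, N1, N4 and N6, the five atoms of the tetrazole ring as drawn, and at them C8-N7 and N4-N1 break, and C8-N6 and N1-N7 gain bond order. The labelled atoms bear 0.53 e less charge, whatever its sign, at the transition state than at the reactant end of the path. In every 100 steps computed alike whose labelled atoms bear over 0.10 e less charge, signs aside, at the transition state, acetonitrile in the conductor-like model lowers the barrier in 31, raises it in 34 and leaves it about the same in 35: this step belongs to the 34 with the higher barrier; in SMD acetonitrile raises this step's barrier.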